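Two bonds have to form and two have to break in `COC[S:2]C.Clc1ccc([C:9](=[O:1])[O:7][OH:4])cc1>>COC[S@@:2](C)=[O:4].Clc1ccc([C:9]([OH:1])=[O:7])cc1`: S2-O4 and H4-O1 form, while O4-H4 and O4-O7 break. The step drawn here, read from left to right, is an oxidation of a sulfide or thiophene at sulfur by a peracid. In the structures, S2 carries a methyl group and a methoxymethyl group. In the peracid, O4 is the outer oxygen of the peroxy unit, bonded to H4 on one side and to O7 on the other. O7 is bonded to C9, which also bears the doubly bonded O1 and the chlorine-substituted benzene ring. On the product side, O4 stands on S2 and the former H4 stands on O1. Within the acid, C9-O1 drops to a single bond and O7-C9 rises to a double bond. The two oxygens on C9 thus exchange their drawn roles. The saddle point and the minima on both sides of it were optimised at B3LYP-D3(BJ)/def2-SVP in the gas phase, and that level also supplied the frequencies. Every other level below is a single point on those optimised structures. How high does the saddle point lie above the separated molecules? What is the reaction energy between the two sides? How far do these numbers differ from one level to the next? Unless something else is named, an energy here is an electronic energy at B3LYP-D3(BJ)/def2-SVP in the gas phase, and a barrier is counted from the separated molecules. The step has a barrier of 4.1 kcal/mol in electronic energy above the separated molecules at B3LYP-D3(BJ)/def2-SVP in the gas phase. Beside it stands a -29.2 kcal/mol reaction energy in electronic energy between the separate, relaxed molecules of the two sides at B3LYP-D3(BJ)/def2-SVP in the gas phase. Another basis set comes next. On the same optimised structures, the step has a barrier of 4.0 kcal/mol in electronic energy above the separated molecules at B3LYP-D3(BJ)/6-31G(d)//B3LYP-D3(BJ)/def2-SVP in the gas phase. The figure for the two sides is a -29.5 kcal/mol reaction energy in electronic energy between the separate, relaxed molecules of the two sides at B3LYP-D3(BJ)/6-31G(d)//B3LYP-D3(BJ)/def2-SVP in the gas phase. Going from B3LYP-D3(BJ)/def2-SVP to B3LYP-D3(BJ)/6-31G(d)//B3LYP-D3(BJ)/def2-SVP, in electronic energy in the gas phase, moves the barrier, counted from the separated molecules, by 0.1 kcal/mol, which counts as about the same. Another functional and another basis set come next, again as single points on those structures. Here the step has a barrier of 19.1 kcal/mol in electronic energy above the separated molecules at M06-2X/def2-TZVP//B3LYP-D3(BJ)/def2-SVP in the gas phase. The figure for the two sides is a -42.0 kcal/mol reaction energy in electronic energy between the separate, relaxed molecules of the two sides at M06-2X/def2-TZVP//B3LYP-D3(BJ)/def2-SVP in the gas phase. Going from B3LYP-D3(BJ)/def2-SVP to M06-2X/def2-TZVP//B3LYP-D3(BJ)/def2-SVP, in electronic energy in the gas phase, raises the barrier, counted from the separated molecules, by 14.9 kcal/mol. Outside that comparison, ωB97M-V/def2-TZVP, which benchmarks usually find more accurate, gives this step a barrier of 15.8 kcal/mol and a reaction energy of -42.2 kcal/mol on the same geometries.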